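`c1ccc([CH:6]=[N+:4]=[N-:2])cc1.N#CC[C:1]#[CH:3]>>N#CC[C:1]1=[CH:3][C@H:6](c2ccccc2)[N:4]=[N:2]1`

`c1ccc([CH:6]=[N+:4]=[N-:2])cc1.FC(F)[C:1]#[CH:3]>>FC(F)[C:1]1=[CH:3][C@@H:6](c2ccccc2)[N:4]=[N:2]1`

As drawn, from left to right, either reaction is a 1,3-dipolar cycloaddition of a diazo compound to an alkyne.

The cyanomethyl member and the difluoromethyl member start from the same diazo compound: carbon C6 bears a phenyl ring and one hydrogen and is doubly bonded to the central nitrogen N4, which is doubly bonded in turn to the terminal nitrogen N2. N4 carries the formal positive charge and N2 the formal negative charge. The second molecule in each reaction is a terminal alkyne, with a hydrogen on C3 and a substituent on C1. In both members two bonds form: C6-C3 joins the diazo carbon to the terminal alkyne carbon, and N2-C1 joins the terminal nitrogen to the substituted alkyne carbon. No bond breaks as drawn. C6-N4 drops to a single bond, and the triple bond C3-C1 becomes a double bond. The one group that is changed stands on C1, an atom of a forming bond: a methylene bearing a cyano group in the cyanomethyl member, and a carbon bearing two fluorines and one hydrogen in the difluoromethyl member. Each product has a ring of five atoms, C1, C3, C6, N4 and N2, with double bonds C3-C1 and N2-N4 and the phenyl ring on C6.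

Both members' barriers are counted from the separated molecules; both media are asked on one set of geometries, optimised in the gas phase; at 1.0 kcal/mol or less a gap counts as too close to call; the kind of energy and the level stay the same throughout: electronic energy, at B3LYP-D3(BJ)/def2-SVP.

The cyanomethyl member's barrier stands at 10.8 kcal/mol and the difluoromethyl member's at 9.5 kcal/mol in the gas phase; the difluoromethyl member's is the lower by 1.3 kcal/mol.

In a conductor-like polarizable continuum model of toluene the barrier is 11.7 kcal/mol for the cyanomethyl member and 10.0 kcal/mol for the difluoromethyl member; the gap is 1.7 kcal/mol, and the lower barrier is the difluoromethyl member's.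

The change from the gas phase to the conductor-like model of toluene moves the cyanomethyl member's barrier by +0.9 kcal/mol and the difluoromethyl member's by +0.5 kcal/mol; the gap, the difluoromethyl member's barrier less the cyanomethyl member's, goes from -1.3 kcal/mol to -1.7 kcal/mol: a move of 0.4 kcal/mol.

Taking the counted pairs of the class together, 326 pairs of 312 reactions, barriers move by 0.9 kcal/mol in the median, gaps by 0.3 kcal/mol, each taken without its sign; in eight of ten pairs the gap moves by 0.7 kcal/mol at most; the order that is called in the gas phase, in 225 pairs, stands in the conductor-like model of toluene in 211, is turned round in none and is too close to call in 14; the count holds this pair too.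

As for a further pair of this class, the gap in the gas phase carries over to the conductor-like model of toluene as it is, within 0.7 kcal/mol in eight cases of ten; a single barrier is another matter: its median move, 0.9 kcal/mol, is at least twice the gap's, 0.3 kcal/mol; none of these numbers says how accurate the continuum model is.

For this pair the gap's move is 0.4 kcal/mol: within the 0.7 kcal/mol of eight in ten; the difluoromethyl member has the lower barrier in the gas phase and in the conductor-like model of toluene alike: the order holds.

How often such an estimate holds was counted on some computed cases of the class; for further cases it may hold less often.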